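A: For the elimination that starts from `[CH3:2][C@@H:3](C=O)[N+:5](C)(C)[O-:9]`, how high is the barrier, and how far does that number differ from one level of theory to another?

B: Let us begin with the drawing. C3 carries its hydrogen and three groups: the aldehyde group, the methyl carbon C2 and the nitrogen N5. N5 also bears two methyl groups and the oxygen O9, with a formal plus charge on N5 and a formal minus charge on O9. H2 is one of the hydrogens of C2, the carbon next to C3. Now write out both sides: `C[N+:5](C)([C@H:3](C=O)[CH3:2])[O-:9]>>O=C[CH:3]=[CH2:2].C[N:5](C)[OH:9]`. Reading across, H2-O9 forms, H2-C2 breaks, C3-N5 breaks, and C2-C3 rises to a double bond. One bond forms and two break, and the molecule comes apart into `C=CC=O` and `CN(C)O`.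

The saddle point of this step has the aldehyde carbonyl group s-trans to the forming C2-C3 double bond. It and the minima on both sides were optimised at B3LYP-D3(BJ)/def2-SVP, and each other level here is a single point on those geometries. That leaves several open questions. How high is the saddle point at the level of the geometry? What does the reaction energy come to? At each other level, which way does the barrier shift, and by how much?

Unless something else is named, an energy here is an electronic energy at B3LYP-D3(BJ)/def2-SVP in the gas phase, and a barrier is counted from the reactant at its lowest located minimum. On that footing, the calculation gives a barrier of 11.3 kcal/mol in electronic energy above the reactant at its lowest located minimum at B3LYP-D3(BJ)/def2-SVP in the gas phase. For the two sides of the reaction, it gives a reaction energy in electronic energy between the separate, relaxed molecules of the two sides at B3LYP-D3(BJ)/def2-SVP in the gas phase that comes to 3.5 kcal/mol.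

Now take the single points at B3LYP/6-31G(d). These give the step a barrier of 14.8 kcal/mol in electronic energy above the reactant at its lowest located minimum at B3LYP/6-31G(d)//B3LYP-D3(BJ)/def2-SVP in the gas phase. The same single points yield a reaction energy in electronic energy between the separate, relaxed molecules of the two sides at B3LYP/6-31G(d)//B3LYP-D3(BJ)/def2-SVP in the gas phase that comes to -0.2 kcal/mol. Now for the shift in the barrier. Set against B3LYP-D3(BJ)/def2-SVP, B3LYP/6-31G(d)//B3LYP-D3(BJ)/def2-SVP raises the barrier, counted from the reactant at its lowest located minimum, by 3.5 kcal/mol, both in electronic energy in the gas phase.

One level remains. Its single points give the step a barrier of 15.3 kcal/mol in electronic energy above the reactant at its lowest located minimum at B3LYP-D3(BJ)/6-31G(d)//B3LYP-D3(BJ)/def2-SVP in the gas phase. For the two sides, they yield a reaction energy in electronic energy between the separate, relaxed molecules of the two sides at B3LYP-D3(BJ)/6-31G(d)//B3LYP-D3(BJ)/def2-SVP in the gas phase that comes to 7.0 kcal/mol. One shift remains to be stated. Set against B3LYP-D3(BJ)/def2-SVP, B3LYP-D3(BJ)/6-31G(d)//B3LYP-D3(BJ)/def2-SVP raises the barrier, counted from the reactant at its lowest located minimum, by 4.0 kcal/mol, both in electronic energy in the gas phase. Outside that comparison, ωB97M-V/def2-TZVP, which benchmarks usually find more accurate, gives this step a barrier of 24.1 kcal/mol on the same geometries. ωB97M-V/def2-TZVP also gives this step a reaction energy of +4.6 kcal/mol, though there it is not clearly the better level.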